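The bonds to be made in `C[N+:4](=[CH2:2])[N-:5]C(=O)C(F)(F)F.COC[CH:7]=[CH2:1]>>COC[C@@H:7]1[CH2:2][N:4](C)[N:5](C(=O)C(F)(F)F)[CH2:1]1` are C2-C7 and N5-C1. The step drawn here, read from left to right, is a 1,3-dipolar cycloaddition of an azomethine imine to an alkene.

One molecule, `C[N+:4](=[CH2:2])[N-:5]C(=O)C(F)(F)F`, holds its reacting atoms in a chain of three: C2, N4 and N5. C2 is a methylene end, tied to N4 by a double bond. N4 bears a methyl group and the formal positive charge. N5 bears the formal negative charge and a trifluoroacetyl group, attached through the carbonyl carbon, which in turn carries a trifluoromethyl group.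

The other molecule, `COC[CH:7]=[CH2:1]`, is a terminal alkene with its double bond between C7 and C1. C1 is an unsubstituted methylene end. C7 carries one hydrogen and a methoxymethyl group, and the ether oxygen stands one carbon away from C7.

The new bonds join C2, the methylene end of the first molecule, to the substituted alkene carbon, and N5 to the alkene's methylene end. Along with them, C2-N4 drops to a single bond, and C7-C1 drops to a single bond. The product `COC[C@@H:7]1[CH2:2][N:4](C)[N:5](C(=O)C(F)(F)F)[CH2:1]1` is a neutral five-membered ring of three carbons and two adjacent nitrogens, with both formal charges gone. In that ring, C1 and C2 are methylene groups, N4 bears the methyl group, N5 bears the trifluoroacetyl group, and C7 is a stereocentre, drawn in one configuration, that bears the methoxymethyl group.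

Gas phase, electronic energies, barriers from the separated molecules; the geometries come from B3LYP-D3(BJ)/def2-SVP. At B3LYP/def2-SVP this step's barrier is 11.7 kcal/mol, at B3LYP-D3(BJ)/def2-SVP 2.1 kcal/mol: a move by -9.6 kcal/mol. The median move among 339 steps of its class computed alike is -9.6 kcal/mol; between -10.8 kcal/mol and -8.3 kcal/mol fall eight of ten moves: this step lies inside that span. For a next step of this class computed alike, add the class's median to its barrier at B3LYP/def2-SVP and allow 1.3 kcal/mol either way for the barrier at B3LYP-D3(BJ)/def2-SVP: for eight of ten or more of the counted steps the allowance was enough. With nothing added this step's barriers at B3LYP/def2-SVP and at B3LYP-D3(BJ)/def2-SVP lie 9.6 kcal/mol apart; adding the median gives 2.1 kcal/mol and leaves 0.0 kcal/mol: within the allowance. This step belongs to the 339 steps counted.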